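A forecaster would begin with one atom, the nitrogen on sulfur. The step as drawn is `Cc1ccc(C(=O)[N:2]=[S@@:4](C)[CH2:9][CH3:7])cc1>>[CH2:7]=[CH2:9].Cc1ccc(C(=O)[NH:2][S:4]C)cc1`. S4 carries a methyl group, an ethyl chain through C9, and a double bond to N2, and N2 bears a benzoyl group with a methyl on its ring. C7 is the end carbon of the ethyl chain, and H7 is one of its hydrogens. In the drawing the N-H bond forms, H7-C7 breaks, C9-S4 breaks, N2-S4 drops to a single bond, and C7-C9 rises to a double bond. The step drawn here, read from left to right, is a syn elimination of a sulfilimine over five centres, the nitrogen taking the beta hydrogen, giving an alkene and a sulfenamide.

Which atom should take the hydrogen? The forecaster reasoned that the nitrogen-sulfur bond would be strongly polarized toward nitrogen. That nitrogen should carry substantial negative charge and should act as the internal base.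

How high should the climb be? The forecaster expected the benzoyl group to pull electron density away from nitrogen, which would make it a weaker base and raise the barrier somewhat. It reasoned that the leaving alkene would bring no assistance from developing conjugation, since it would have no substituents on C7 or C9. The forecaster concluded that these points would fix the barrier at one figure, named in advance.

What should the transition state look like? The forecaster pictured a fairly synchronous elimination. It expected the hydrogen transfer to be partly complete, with the bond from C7 to H7 clearly stretched. The carbon-sulfur bond should be stretched well beyond its normal length and should stop short of full cleavage. The forecaster concluded that the transition state would lie centrally between reactant and products because bond breaking and bond making would each be partly advanced.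

Now to the energies. The level is ωB97M-V/def2-TZVP//B3LYP-D3(BJ)/def2-SVP in the gas phase and the energies are given in electronic energy, unless something else is named; a barrier is counted from the reactant at its lowest located minimum. For the whole step the calculation reports a reaction energy in electronic energy between the separate, relaxed molecules of the two sides at ωB97M-V/def2-TZVP//B3LYP-D3(BJ)/def2-SVP in the gas phase that comes to 5.5 kcal/mol. The climb to the saddle point comes next. With the saddle point and the minima on both sides kept as optimised at B3LYP-D3(BJ)/def2-SVP, the barrier in electronic energy above the reactant at its lowest located minimum in the gas phase comes to 24.7 kcal/mol at B3LYP-D3(BJ)/def2-SVP, 26.7 kcal/mol at PBE0-D3(BJ)/def2-SVP, 31.6 kcal/mol at PBE0-D3(BJ)/def2-TZVP, 29.2 kcal/mol at ωB97X-D/def2-SVP and 35.5 kcal/mol at ωB97M-V/def2-TZVP. The blind forecast of 27.0 kcal/mol for the barrier in electronic energy above the reactant at its lowest located minimum at ωB97M-V/def2-TZVP//B3LYP-D3(BJ)/def2-SVP in the gas phase was 8.5 kcal/mol too low.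

What moves at the saddle point? The optimised structure has a single imaginary frequency of 1013i cm-1. The atoms H7, C7, C9 and S4 span an angle H7-C7-C9-S4 of 5° at the transition state. H7-N2 makes up 54% of the stretching of the three forming and breaking bonds in the imaginary mode, and H7-C7 makes up 45% of the stretching of the three forming and breaking bonds in the imaginary mode. C9-S4 makes up 1% of the stretching of the three forming and breaking bonds in the imaginary mode.

How long are the breaking bonds there? The hydrogen comes up for inspection, and starting from an H7-C7 distance of 1.10 Å at the reactant end of the path, the path arrives at an H7-C7 distance of 1.30 Å at the transition state. The forecast of 1.38 Å for H7-C7 was 0.08 Å too long, which counts as a hit. On the receiving side the saddle point has an H7-N2 distance of 1.40 Å, on the way to an H7-N2 distance of 1.02 Å at the product end of the path. The sulfur end of the chain goes from a C9-S4 distance of 1.83 Å at the reactant end of the path to a C9-S4 distance of 2.39 Å at the transition state. The forecast of 2.35 Å for C9-S4 was 0.04 Å too short, which counts as a hit.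

How far has each bond come? By bond order is meant the Wiberg bond order in the IAO basis, by charge the IAO charge, at B3LYP-D3(BJ)/def2-SVP. The saddle point shows H7-C7 with a bond order of 0.53 at the transition state and H7-N2 with a bond order of 0.37. Beside them stand C9-S4 with a bond order of 0.47 and C7-C9 with a bond order of 1.36. Sulfur goes from 0.88 e on S4 at the reactant end of the path to 0.54 e on S4 at the transition state. The carbon bound to it goes from -0.33 e on C9 at the reactant end of the path to -0.22 e on C9 at the transition state.

The same bonds can be read as progress along the path. H7-C7 has made 45% of its change in bond order, and H7-N2 has made 42% of its change in bond order. At the transition state, H7-C7 and H7-N2 are about equally far along. Along the path H7-C7 and H7-N2 change together, and the path has a single stage. C9-S4 has made 51% of its change in bond order at the transition state. On average the three forming and breaking bonds stand at 46% of their change in bond order. The blind forecast that the transition state would be central holds: the transition state is central.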